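`COC(=O)C[N+:4](=[CH2:2])[O-:6].O=C1OC[CH:1]=[CH:5]1`

Let us begin with the bonds. Two new bonds have to be made, C2-C5 and O6-C1, and no bond as drawn has to be broken outright. Here is the whole change with its labels: `COC(=O)C[N+:4](=[CH2:2])[O-:6].O=C1OC[CH:1]=[CH:5]1>>COC(=O)C[N:4]1[CH2:2][C@H:5]2C(=O)OC[C@H:1]2[O:6]1`.

Look at the two partners. The one is `COC(=O)C[N+:4](=[CH2:2])[O-:6]`. Its nitrogen N4 carries a formal positive charge and is drawn with a double bond to the methylene carbon C2. Its oxygen O6 carries the formal negative charge. The third group on N4 is a methylene that bears a methyl ester. The other partner is `O=C1OC[CH:1]=[CH:5]1`, a lactone ring of five atoms. In it C5 sits next to the carbonyl carbon, and C1 sits next to the ring methylene that is joined to the ring oxygen.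

What else has to give? C2-N4 drops to a single bond, and C5-C1 drops to a single bond. In the product `COC(=O)C[N:4]1[CH2:2][C@H:5]2C(=O)OC[C@H:1]2[O:6]1` the atoms C2, N4, O6, C1 and C5 make up a new ring that shares the C5-C1 edge with the lactone. At the transition state the reacting atoms form a ring of five atoms, and the arrangement studied is the endo one.

So you have three questions to carry along. How do the two new bonds stand at points along the way? Where on the path does the transition state lie? And how high is the barrier?

Two conventions are needed, and you hear each only once. For the bonds, by bond order is meant the Wiberg bond order in the IAO basis. For the energies, unless something else is named, an energy here is an electronic energy at B3LYP-D3(BJ)/def2-SVP in the gas phase, and a barrier is counted from the complex of the two partners.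

Now walk the path from the reactant end. Keep your eye on the two gaps, the one between the two carbons and the one between oxygen and carbon. In the calculation, at 25% of the stretch of the path in which the bonds change the electronic energy at B3LYP-D3(BJ)/def2-SVP in the gas phase is 7.9 kcal/mol above the complex of the two partners, with C2-C5 at 2.53 Å (bond order 0.12), O6-C1 at 2.23 Å (0.18).

Do the bonds change in separate episodes? The computed path says that along the path the bonds change in one stage. For each new bond you can also ask where its own midpoint falls. For the carbon-carbon bond, C2-C5 is half changed at 60% of the stretch of the path in which the bonds change. For the oxygen-carbon bond, O6-C1 is half changed at 57% of that stretch.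

Where is the top? On this path the transition state comes at 52% of that stretch. And how does that place read in terms of the bonds? Here judged by how far the bond changes have come, the transition state is central.

Next, go past the top and look again at the same two distances and their bond orders, now on the product side. There, at 77% of the stretch of the path in which the bonds change the electronic energy at B3LYP-D3(BJ)/def2-SVP in the gas phase is 4.1 kcal/mol above the complex of the two partners, with C2-C5 at 1.92 Å (bond order 0.70), O6-C1 at 1.72 Å (0.73).

That leaves the height. The path's own top corresponds to a barrier of 13.2 kcal/mol in electronic energy above the complex of the two partners at B3LYP-D3(BJ)/def2-SVP in the gas phase. Does a second method on the same geometries give another figure? You can set it right beside the other: the single-point energies yield a barrier of 16.5 kcal/mol in electronic energy above the complex of the two partners at ωB97M-V/def2-TZVP//B3LYP-D3(BJ)/def2-SVP in the gas phase.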